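`O=Cc1ccc([C:7]#[N+:8][S-:2])cc1.CO[CH:4]=[CH2:9]>>CO[C@H:4]1[C:7](c2ccc(C=O)cc2)=[N:8][S:2][CH2:9]1`

`O=Cc1ccc([C:7]#[N+:8][S-:2])cc1.C[CH:4]=[CH2:9]>>C[C@@H:4]1[C:7](c2ccc(C=O)cc2)=[N:8][S:2][CH2:9]1`

The pair shown is made of two reactions of a single class: each time, from left to right as drawn, a 1,3-dipolar cycloaddition of a nitrile sulfide to an alkene.

The methoxy member and the methyl member start from the same nitrile sulfide, `O=Cc1ccc([C:7]#[N+:8][S-:2])cc1`. In it, the atoms C7, N8 and S2 form a chain with a formal positive charge on N8 and a formal negative charge on S2, and C7 is attached to a benzene ring with a formyl group para to it. The second molecule on the left-hand side is an alkene with the double bond C4-C9, in which C9 is a methylene end: `CO[CH:4]=[CH2:9]` in the methoxy member and `C[CH:4]=[CH2:9]` in the methyl member.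

The right-hand side of each reaction is a single neutral molecule, `CO[C@H:4]1[C:7](c2ccc(C=O)cc2)=[N:8][S:2][CH2:9]1` in the methoxy member and `C[C@@H:4]1[C:7](c2ccc(C=O)cc2)=[N:8][S:2][CH2:9]1` in the methyl member, with a five-membered ring of C4, C7, N8, S2 and C9. In both members, C7-C4 forms and S2-C9 forms. C4-C9 drops to a single bond, and C7-N8, a triple bond on the left-hand side, is drawn as a double bond on the right-hand side. No bond is gone, and the formal charges on N8 and S2 no longer appear.

The one group that is changed is the substituent on C4: a methoxy group, bonded through its oxygen, in the methoxy member, and a methyl group in the methyl member. On the left-hand side it sits on the alkene carbon C4, one of the atoms whose bonds change. On the right-hand side it sits on that same atom, now the ring carbon bonded to C7 and C9.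

A reaction energy is, for both members, the difference between the separate, relaxed molecules of the two sides, left-hand side subtracted from right-hand side; what is compared throughout is the electronic reaction energy in the gas phase; at neither level is a structure relaxed again: reactants and products stand as optimised at B3LYP-D3(BJ)/def2-SVP; lower means further towards the negative; at 1.0 kcal/mol or less apart, two reaction energies are too close to call.

The methoxy member has a reaction energy of -40.6 kcal/mol at B3LYP-D3(BJ)/def2-SVP, the methyl member one of -44.8 kcal/mol: the methyl member is lower in reaction energy by 4.2 kcal/mol.

Taken at B3LYP-D3(BJ)/def2-TZVP, the reaction energy is -37.3 kcal/mol in the methoxy member's case and -41.7 kcal/mol in the methyl member's; the two differ by 4.4 kcal/mol, with the methyl member the lower.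

On paper, the methyl member's reaction forwards and the methoxy member's backwards add up to an exchange, whose energy is the methyl member's reaction energy less the methoxy member's.

On going from B3LYP-D3(BJ)/def2-SVP to B3LYP-D3(BJ)/def2-TZVP the reaction energy of the methoxy member shifts by +3.3 kcal/mol, the one of the methyl member by +3.1 kcal/mol; that takes the difference from -4.2 kcal/mol to -4.4 kcal/mol: a change of 0.2 kcal/mol.

Within the class (1,143 counted pairs from 638 reactions), by size, reaction energies shift by 3.6 kcal/mol in the median and differences change by 0.5 kcal/mol; eight in ten differences change by no more than 1.1 kcal/mol; for the 887 pairs that can be ranked at B3LYP-D3(BJ)/def2-SVP, the ranking at B3LYP-D3(BJ)/def2-TZVP is the same in 827, reversed in none and too close to call in 60; this pair is one of the pairs counted for the class.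

If a pair is a new one of this class, the difference at B3LYP-D3(BJ)/def2-SVP serves as the estimate at B3LYP-D3(BJ)/def2-TZVP, to within 1.1 kcal/mol eight times out of ten; in 827 of the 887 ranked pairs the lower member stays the same; one reaction energy alone shifts by 3.6 kcal/mol in the median, at least double the 0.5 kcal/mol of a difference; what is measured is the change of level, not the error of either level.

Carried over unchanged, this pair's difference would be off by 0.2 kcal/mol, within the 1.1 kcal/mol allowed; the ranking is the same both times: the methyl member lies lower at B3LYP-D3(BJ)/def2-SVP and at B3LYP-D3(BJ)/def2-TZVP.

How often such an estimate holds was counted on some computed cases of the class; for further cases it may hold less often.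

The reaction energies are better taken from ωB97M-V/def2-TZVP, which on the same geometries gives -48.8 kcal/mol for the methoxy member and -53.2 kcal/mol for the methyl member.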